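In `[CH3:7][OH:3].COC(OC)/[CH:2]=[N:5]/C>>[CH2:7]=[O:3].COC(OC)[CH2:2][NH:5]C`, a hydroxyl group sits on C7, a methyl group on N5, and a carbon with two methoxy groups on C2. As drawn, from left to right, this step is an uncatalysed transfer of two hydrogens from an alcohol to an imine. The alcohol is methanol, `[CH3:7][OH:3]`: C7 bears three hydrogens, H7 among them, and O3 bears H3. The imine, `C/[N:5]=[CH:2]/C(OC)OC`, has a double bond between C2 and N5, and C2 also bears one hydrogen. The carbon next to C2 is an acetal carbon, with two methoxy oxygens and one hydrogen of its own. All four species are drawn uncharged. H7 passes from C7 to C2: H7-C7 breaks and H7-C2 forms. H3 passes from O3 to N5: O3-H3 breaks and H3-N5 forms. C7-O3 rises to a double bond in formaldehyde, `[CH2:7]=[O:3]`, where C7 bears two hydrogens. C2-N5 drops to a single bond in the amine, `C[NH:5][CH2:2]C(OC)OC`, where C2 is a methylene group and N5 bears the former H3, its methyl group and C2. Nothing was optimised in a solvent model: the gas-phase geometries are kept, and the energy in such a model is computed on them as they are; every barrier is taken from the separated molecules; the barriers told here are electronic energies, all at B3LYP-D3(BJ)/def2-SVP. In the gas phase this step's barrier is 19.7 kcal/mol; in a conductor-like polarizable continuum model of acetonitrile it is 20.7 kcal/mol; that makes a shift of +1.0 kcal/mol. Among the steps counted for the class, 167 in all, the same change of medium shifts the barrier by +1.3 kcal/mol in the median, and by +0.6 kcal/mol to +1.9 kcal/mol in eight of ten; this step is one of the counted; it lies within that span. If a further step of this class is in question, its barrier in the gas phase plus 1.3 kcal/mol stands for the one in the conductor-like model of acetonitrile; the margin on that is 0.7 kcal/mol (so far does the span reach from its median); the margin is as wide as the shift scatters in the class and says nothing of a model's accuracy; at 0.7 kcal/mol the margin is over half of the median's 1.3 kcal/mol: the rule says which way the barrier shifts rather than how far. Taking this step as the case, 19.7 kcal/mol plus 1.3 kcal/mol is 21.0 kcal/mol, and the calculation in the conductor-like model of acetonitrile has 20.7 kcal/mol, a distance of 0.3 kcal/mol, inside the margin; had nothing been added, 1.0 kcal/mol would lie between the two. This step's gas-phase barrier is better taken from ωB97M-V/def2-TZVP, which on the same geometries gives 30.5 kcal/mol.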